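`CC(=O)c1ccc([C@H:4]2[CH:1]=[CH:7][CH2:9][O:3][S@:6]2=O)cc1>>CC(=O)c1ccc(/[CH:4]=[CH:1]/[CH:7]=[CH2:9])cc1.O=[S:6]=[O:3]`

`O=[S@@:6]1[O:3][CH2:9][CH:7]=[CH:1][C@@H:4]1c1c(F)c(F)c(F)c(F)c1F>>O=[S:6]=[O:3].Fc1c(F)c(F)c(/[CH:4]=[CH:1]/[CH:7]=[CH2:9])c(F)c1F`

Taken from left to right as drawn, the one reaction is a retro-hetero-Diels-Alder loss of sulfur dioxide from a sultine to a diene and so is the other.

One group separates the two reactions: on C4 the 4-acetylphenyl member bears a 4-acetylphenyl group, and the pentafluorophenyl member bears a pentafluorophenyl group. On the left-hand side of each stands one molecule, a six-membered ring of C4, C1, C7, C9, O3 and S6, with a double bond between C1 and C7 and a further oxygen doubly bonded to S6 outside the ring. On the right-hand side of each stand two molecules: sulfur dioxide, made up of S6, O3 and that further oxygen, and an open chain of C4, C1, C7 and C9 that ends in a methylene at C9. In both reactions two bonds break, C4-S6 and C9-O3, and the ring is gone. C4-C1, C7-C9 and O3-S6, each drawn single on the left-hand side, each rise to a double bond. C1-C7 drops to a single bond. The changed group sits directly on C4, an atom whose bonds change, on both sides. On the left-hand side C4 is the ring carbon bonded to S6; on the right-hand side it is the diene carbon at the end of the chain opposite C9.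

Reaction energies are ranked with their signs, the more negative being the lower, and not ranked at 1.0 kcal/mol or less apart; in the solvent model no structure is relaxed again: reactants and products stand as optimised in the gas phase; the four reaction energies are electronic energies, computed at B3LYP-D3(BJ)/def2-SVP; both reaction energies are defined alike: the difference between the separate, relaxed molecules of the two sides, with the left-hand side subtracted.

The 4-acetylphenyl member has a reaction energy of 11.4 kcal/mol in the gas phase, the pentafluorophenyl member one of 9.3 kcal/mol; the two differ by 2.1 kcal/mol, with the pentafluorophenyl member the lower.

In a conductor-like polarizable continuum model of toluene the 4-acetylphenyl member shows a reaction energy of 11.0 kcal/mol, the pentafluorophenyl member one of 9.5 kcal/mol: the pentafluorophenyl member is lower in reaction energy by 1.5 kcal/mol.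

Subtracting the 4-acetylphenyl member's reaction energy from the pentafluorophenyl member's gives the energy of a formal exchange: the pentafluorophenyl member's reaction forwards, the 4-acetylphenyl member's backwards.

Between the gas phase and the conductor-like model of toluene the shifts in reaction energy are -0.4 kcal/mol for the 4-acetylphenyl member, +0.2 kcal/mol for the pentafluorophenyl member: the difference goes from -2.1 kcal/mol to -1.5 kcal/mol, a change of 0.6 kcal/mol.

For this class the count runs over 240 pairs, which draw on 221 reactions: the median shift of a reaction energy is 0.3 kcal/mol in size, the median change of a difference 0.2 kcal/mol; eight in ten differences change by 0.4 kcal/mol or less; ranking is possible in the gas phase for 132 pairs: in the conductor-like model of toluene the ranking comes out the same in 125, opposite in none, too close to call in 7; that count includes this pair.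

If a further pair from the class is to be judged, the difference in the conductor-like model of toluene can be put equal to the one in the gas phase, a rule that is off by 0.4 kcal/mol or less eight times out of ten; the ranking is kept in 125 of 132 ranked pairs; the 0.2 kcal/mol of a difference compares with 0.3 kcal/mol for a reaction energy on its own: larger, though not double; agreement between the two settings is counted; the accuracy of the continuum model is a separate matter.

Held against that rule, this pair's difference changes by 0.6 kcal/mol, outside the rule's 0.4 kcal/mol; the ranking is the same both times: the pentafluorophenyl member lies lower in the gas phase and in the conductor-like model of toluene.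

How often such an estimate holds was counted on some computed cases of the class; for further cases it may hold less often.

A basis as small as def2-SVP describes oxidised sulfur poorly. With the geometries unchanged, a better level, ωB97M-V/def2-TZVP, gives gas-phase reaction energies of +6.2 kcal/mol for the 4-acetylphenyl member and +4.2 kcal/mol for the pentafluorophenyl member.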